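`CCOC(=O)[C:2]#[N+:6][O-:3].C[C:9]1=[CH:7]C1`

I start with the ring. Five atoms take part: C2, N6 and O3 from one molecule, C7 and C9 from the other. I write the whole change down as `CCOC(=O)[C:2]#[N+:6][O-:3].C[C:9]1=[CH:7]C1>>CCOC(=O)[C:2]1=[N:6][O:3][C@@H:7]2C[C@:9]12C` and read it atom by atom.

The three-atom piece comes from `CCOC(=O)[C:2]#[N+:6][O-:3]`. C2 carries the ethyl ester group and is triply bonded to N6. N6 has the formal positive charge, O3 the formal negative one. The two-atom piece comes from `C[C:9]1=[CH:7]C1`. That is a three-membered carbon ring with a double bond between C9 and C7. C9 carries the methyl group. C7 carries a hydrogen.

Now the product, `CCOC(=O)[C:2]1=[N:6][O:3][C@@H:7]2C[C@:9]12C`. C2-C9 forms. O3-C7 forms. That makes two new bonds. C2-N6 drops to a double bond. C9-C7 drops to a single bond. The small carbon ring stays intact and shares the C9-C7 edge with the new heterocycle. I note which end meets which: the ester-bearing carbon joins the methyl-bearing carbon, and the oxygen joins the carbon with the hydrogen.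

What do I still need to know? Where do the atoms stand at the start of the stretch in which the bonds change? Where on that stretch does the transition state lie? How high is the barrier? How does the path look in shape: one stage or several?

I need conventions before any number. For the bonds, bond orders are Wiberg bond orders in the IAO basis. For the energies, what follows is electronic energy at B3LYP-D3(BJ)/def2-SVP in the gas phase wherever nothing else is named, with each barrier counted from the complex of the two partners.

I go to the reactant end and look at the two gaps that have to close. In the calculation, at 3% of the stretch of the path in which the bonds change the electronic energy at B3LYP-D3(BJ)/def2-SVP in the gas phase is 10.1 kcal/mol above the complex of the two partners, with C2-C9 at 2.57 Å (bond order 0.06), O3-C7 at 2.62 Å (0.05).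

Next I want the top of the climb. Where is it? The computed path says that the transition state lies at 22% of the stretch of the path in which the bonds change. As a label for that position, judged by how far the bond changes have come, the transition state is early.

How high is it there? The path's own level gives a 13.3 kcal/mol barrier in electronic energy above the complex of the two partners at B3LYP-D3(BJ)/def2-SVP in the gas phase. A single-point energy on the same geometry yields a 15.8 kcal/mol barrier in electronic energy above the complex of the two partners at ωB97M-V/def2-TZVP//B3LYP-D3(BJ)/def2-SVP in the gas phase.

Then the question of shape. I ask whether anything interrupts the change between the two ends. The answer from the path: along the path the bonds change in one stage.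

I want a marker for each new bond on the stretch. For the carbon-carbon contact, C2-C9 is half changed at 40% of the stretch of the path in which the bonds change. For the oxygen-carbon contact, O3-C7 is half changed at 51% of that stretch.

One more stop, beyond the top. I look again at the same two distances and at the energy relative to my zero. There, at 51% of the stretch of the path in which the bonds change the electronic energy at B3LYP-D3(BJ)/def2-SVP in the gas phase is 0.9 kcal/mol below the complex of the two partners, with C2-C9 at 1.92 Å (bond order 0.68), O3-C7 at 2.17 Å (0.48).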